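What does this one step cost me? I write it out and read it. `[C@@H:8]1([C@@H:6](O[C@@H](n2ccc(=O)[nH]c2=O)[C@@H]1O)COC(c1ccccc1)(c1ccccc1)c1ccccc1)[O:9][C:2](C)=[O:1]>>[OH:1][C:2](C)=[O:9].c1cccc(C(c2ccccc2)(OC[C:6]2=[CH:8][C@H]([C@H](n3ccc(=O)[nH]c3=O)O2)O)c2ccccc2)c1`

The drawing shows a loss of acetic acid from an acetate.

I begin with the reactant. It holds a five-membered ring with one oxygen in it. One ring carbon carries the uracil ring, and its neighbour carries a hydroxyl group. Next comes C8, which carries the acetate through O9. C6 is bonded to C8. C6 also bears H6, the ring oxygen and a methylene with a triphenylmethoxy group on it. In the acetate, C2 is double-bonded to O1 and single-bonded to O9.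

Now I compare the two sides of the arrow. O9-C8 breaks. C6-H6 breaks. O1-H6 forms. So two bonds break and one forms. C2-O1 turns into a single bond. C2-O9 turns into a double bond. C8-C6 becomes a double bond, and this one lies inside the ring.

I commit to those changes and turn to the transition state. How far does H6 lie from C6, and how far from O1? How far does O9 lie from C8? How much bond remains in each of these pairs? Do the two carbon-oxygen bonds at C2 differ there? What has happened to C8-C6?

The computed structure has lengths of 1.28 Å for O1-H6 and 2.00 Å for O9-C8 and 1.35 Å for C6-H6 at the saddle. I set the reactant beside it, with an O9-C8 length of 1.44 Å at the reactant end and a C6-H6 distance of 1.09 Å at the path's start. In the acetic acid I note O1-H6 measuring 0.98 Å in the path's last minimum.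

Distances are only part of it, so I need the bonding too. For that, GFN2-xTB supplied the bond orders, of Wiberg's kind. Around the hydrogen, the saddle point has a bond order of 0.40 for C6-H6 in the transition state and a bond order of 0.40 for O1-H6. Between the acetate and the ring it has a bond order of 0.29 for O9-C8. Inside the acetate I find a bond order of 1.40 for C2-O1 and a bond order of 1.48 for C2-O9. In the ring I find a bond order of 1.37 for C8-C6.

That covers the structure. Now I return to my opening question, and I need to know where the energies come from.

OrbMol v2 (a neural network potential) yielded the energies and structures. The potential approximates ωB97M-V with def2-TZVPD. The electronic energies were corrected by a small network taught on related steps at the potential's target DFT level. For what comes next, barriers count from the minimum on the reactant side, in gas-phase electronic energy.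

How high is the step? The climb comes out as a barrier of 56.4 kcal/mol. The barrier belongs to a single initial conformer.

Where does the step finish? The calculation places it at a reaction energy of 6.5 kcal/mol between the minima at either end, where the products stay together as one complex. The electronic energies hold no zero-point energy, and a hydrogen moves in this step.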